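The forecaster could see the drawn structures, the list of bonds that change, and the level and medium of the calculation. It could see no energy, no distance and no bond order. The reactant `C/[C:4](=[CH:2]/O)O[C:8](=O)[CH:9]=O` is an enol ester. C4 carries a methyl group and the ester oxygen, and it is doubly bonded to C2, which carries the hydroxyl group. The ester oxygen leads on to the carbonyl carbon C8, and C8 is joined to the formyl carbon C9. In the product `C[C:4]1([CH:2](O)[CH:9]=O)O[C:8]1=O` a ring of three atoms holds C4, the ester oxygen and C8, while C2 bears both the hydroxyl group and the formyl group. Read as drawn, C8-C4 forms, C9-C2 forms, C8-C9 breaks, and C4-C2 drops to a single bond. The whole change is `C/[C:4](O[C:8](=O)[CH:9]=O)=[CH:2]/O>>C[C:4]1([CH:2](O)[CH:9]=O)O[C:8]1=O`, and the reacting atoms C4, C2, C9 and C8 close a ring of four atoms at the saddle point.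

The forecaster reasoned that the step would destroy the delocalised array running from the enol hydroxyl group into the ester. It thought that the small lactone ring of the product would make the step costly in energy, and it inferred that the transition state should therefore be late, with both new bonds advanced. The forecaster pictured the formyl group passing over the former double bond while the carbonyl carbon bends toward its new partner at an acute angle, so that overlap would be poor. In the forecaster's view no substituent would offer real help. A barrier beyond thermal reach was expected from this reasoning. The forecaster assumed that the formyl carbon would have the longer way to travel, so that its new bond should be the longer of the two forming bonds at the saddle point.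

The geometry of the optimised saddle point comes before any energy. The ring-closing contact appears with a C8-C4 distance of 1.46 Å at the transition state, beside a C8-C4 distance of 1.46 Å at the product end of the path. The blind forecast of 1.85 Å for C8-C4 at the transition state was 0.39 Å too long. The migrating formyl carbon stands at a C9-C2 distance of 2.35 Å, and the bond it is leaving shows a C8-C9 distance of 1.84 Å. For the formyl contact, the forecast of 2.10 Å for C9-C2 was 0.25 Å too short.

How far each bond has come is a question for the bond orders, where by bond order is meant the Wiberg bond order in the IAO basis, by charge the IAO charge, at B3LYP-D3(BJ)/def2-SVP. In these terms C8-C4 stands at 95% of its change in bond order at the transition state, whereas C9-C2 stands at 23% of its change in bond order. For the breaking bond, C8-C9 stands at 44% of its change in bond order. The former double bond is found with a C4-C2 bond order of 0.98. The motion across the saddle point has a single imaginary frequency of 616i cm-1, and in it C8-C9 makes up 68% of the stretching of the three forming and breaking bonds in the imaginary mode. Over the set of bonds, the three forming and breaking bonds have made 54% of their change in bond order on average at the transition state. On the place of the saddle point along the path, the blind forecast that the transition state would be late does not hold: this is a central transition state.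

The energies remain, and for them the level is M06-2X/def2-TZVP//B3LYP-D3(BJ)/def2-SVP in the gas phase and the energies are given in electronic energy, unless something else is named; a barrier is counted from the minimum at the reactant end of the path. The two minima are separated by a 9.5 kcal/mol reaction energy in electronic energy between the minima at the two ends of the path at M06-2X/def2-TZVP//B3LYP-D3(BJ)/def2-SVP in the gas phase. The climb to the saddle point comes out as an 88.2 kcal/mol barrier in electronic energy above the minimum at the reactant end of the path at M06-2X/def2-TZVP//B3LYP-D3(BJ)/def2-SVP in the gas phase. The blind forecast of 60.0 kcal/mol for the barrier in electronic energy above the minimum at the reactant end of the path at M06-2X/def2-TZVP//B3LYP-D3(BJ)/def2-SVP in the gas phase was 28.2 kcal/mol too low.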